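In `COc1cc[c:4]([O:7][CH2:5]/[CH:6]=[CH:9]/C)[cH:8][cH:3]1>>COC1=[CH:3][C@@H:8]([C@@H:9](C)[CH:6]=[CH2:5])[C:4](=[O:7])C=C1`, the structure on the left is an aryl ether, and the groups around its reacting atoms can be read straight off the drawing. C4 is the ring carbon that carries O7. Its neighbour C8 bears a hydrogen, and C3 is bonded to C8 and to the ring carbon that bears the methoxy group, which places that group para to O7. O7 is bonded to the methylene carbon C5, C5 is bonded to C6, and C6 is joined by a double bond, drawn trans, to C9, the carbon that carries the methyl group.

The structure on the right says which bonds have to change. C8-C9 forms and O7-C5 breaks, so the chain leaves the oxygen and is attached to the ring through its methyl-bearing carbon. C8 now has four single bonds, to hydrogen, C3, C4 and C9. C4-O7 rises to a double bond, and C4 is now a ketone carbon. C5-C6 rises to a double bond and C6-C9 drops to a single bond, so C9 carries the methyl group and a vinyl group made up of C6 and C5. C8-C4 and C8-C3 each drop to a single bond, and the six-membered carbon ring of the ether is drawn on the right as a cyclohexadienone, with the methoxy group on a ring double bond that reaches C3. C8 and C9 are both stereocentres in that structure. All of these changes belong to the same step. At its saddle point C4, O7, C5, C6, C9 and C8 form a six-membered ring in the shape of a boat, and C8-C3, which changes as well, lies outside that ring.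

How high is the barrier to this step? Each number in a solvent rests on single points at the gas-phase geometries, in electronic energy at B3LYP-D3(BJ)/def2-SVP, and is set against the gas phase; the barrier is counted from the minimum at the reactant end of the path; up to 0.5 kcal/mol counts as about the same. The calculation gives the step a barrier of 34.2 kcal/mol in the gas phase. Acetonitrile lowers the barrier by 2.4 kcal/mol in the conductor-like model and lowers it by 1.3 kcal/mol in SMD. Toluene lowers the barrier by 1.2 kcal/mol in the conductor-like model and lowers it by 0.3 kcal/mol in SMD: the second counts as about the same as in the gas phase. Of the two solvents in the conductor-like model, acetonitrile gives the lower barrier, by 1.2 kcal/mol. The charges are IAO charges. The labelled atoms, as drawn, are the ring carbons C3, C4 and C8, the oxygen O7 and the chain carbons C5, C6 and C9; at them C8-C9 forms, O7-C5 breaks, C4-O7 and C5-C6 rise to double bonds, and C6-C9, C8-C4 and C8-C3 drop to single bonds. The labelled atoms bear 0.29 e more charge, whatever its sign, at the transition state than at the reactant end of the path. Take 100 steps computed alike whose labelled atoms bear over 0.10 e more charge, signs aside, at the transition state: acetonitrile in the conductor-like model lowers the barrier in 64 of them, leaves it about the same in 20 and raises it in 16; this step is among the 64 with the lower barrier; in SMD acetonitrile lowers this step's barrier.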